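Which bonds have to be made and broken in `O=C[C:3]([CH:6]=[C:1]=[O:10])=[O:8].[CH2:2]=[O:7]>>O=C[C:3]1=[CH:6][C:1](=[O:10])[O:7][CH2:2][O:8]1`? Read the labels with me. Two new bonds form, O8-C2 and C1-O7, and no bond is lost outright: every pair of atoms joined on the left stays joined on the right. And who are the partners? On the left you have `O=C=CC(=O)C=O` and formaldehyde, `C=O`, and on the right you have `O=CC1=CC(=O)OCO1`. As drawn, from left to right, this step is a [4+2] cycloaddition of an alpha-oxoketene with a carbonyl compound to a 1,3-dioxin-4-one.

Now walk along the first partner with me. What is C1? It sits between C6 and O10, with a double bond to each, and it bears no hydrogen. C6 carries one hydrogen and links this ketene unit to C3. And C3? It is a ketone carbon, with a double bond to O8, a single bond to C6, and a formyl group as its third neighbour. So you can trace a chain of four atoms, O8, C3, C6 and C1, with O8 and C1 at its ends. The second partner is plainer: C2 has a double bond to O7 and carries two hydrogens, with no other group on either atom.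

What meets what? O8, at one end of the chain, bonds to C2, the carbon of formaldehyde. C1, at the other end, bonds to O7, the oxygen of formaldehyde.

Then see what the drawing asks of the bonds already there. O8-C3 drops to a single bond, C6-C1 drops to a single bond, and C2-O7 drops to a single bond, while C3-C6 rises to a double bond. O10-C1 is drawn double on both sides.

What do you get? Follow the ring of the product: C3, C6, C1, O7, C2, O8 and back to C3, which makes six atoms. C2 now stands between the two ring oxygens, O7 and O8, and keeps its two hydrogens. C1 carries O10 outside the ring. C6 keeps its hydrogen. The formyl group stays on C3, right next to O8, and none of its own bonds changes as drawn.

Energies are electronic, at B3LYP-D3(BJ)/def2-SVP in the gas phase, counted from the complex of the two partners; how far a bond has come means the share made of its change in Wiberg bond order between the path's two ends. 3.6 kcal/mol up to the saddle point, -28.1 kcal/mol from end to end of the path. The saddle point in numbers: O8-C2 2.19 Å (bond order 0.18) and C1-O7 2.10 Å (bond order 0.20). 18%: so far, on the mean, the two forming bonds have come at the saddle point; over 179 steps of the class, computed alike, the median is 23%, and the middle eight tenths run from 17% to 31%: this step lies at the lower edge of that span, within a point of its end. Of these steps the half with a reaction energy of -23.6 kcal/mol or under has its saddle points at a median of 21%, the other half at 26%: in this class the bonds have come less far at the saddle points of the more downhill steps; this step is of the more downhill half. The 167 classes computed alike, cut in three by their median reaction energies: in the most downhill third (-107.9 kcal/mol to -35.0 kcal/mol) the classes' saddle points lie at a median of 26%, in the middle third at 39%, in the third at the uphill end (-7.8 kcal/mol to +38.4 kcal/mol) at 51%; this step's class, at -23.6 kcal/mol, is of the middle third; for related steps textbooks know this direction, the more downhill the earlier the saddle point, as the Hammond postulate. Within 8 points of the median of this step's class: there lie eight of ten or more of its steps, and so much a next step of the class has to allow for; less far the more downhill that next step is.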